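Notes to self on one azide step. What the forecaster could see: the structures, the bonds that change, the level, the medium and what was asked. What it could not see: any number of the calculation. So these notes begin where it began, with the drawing.

The reaction as drawn: `O=[N+]([O-])c1cccc([N:3]=[N+:1]=[N-:5])c1.C/[CH:2]=[CH:7]\C=O>>C[C@@H:2]1[N:3](c2cccc([N+](=O)[O-])c2)[N:1]=[N:5][C@@H:7]1C=O`.

As drawn, from left to right, this step is a 1,3-dipolar cycloaddition of an azide to an alkene.

Partner A is `[N-:5]=[N+:1]=[N:3]c1cccc([N+](=O)[O-])c1`, which bears N1, N3 and N5, and partner B is `C/[CH:2]=[CH:7]\C=O`, which bears C2 and C7.

Reading the drawing: N3 is the nitrogen attached to the aryl ring, N1 is the middle nitrogen of the chain and N5 is the terminal one. The aryl ring also bears a nitro group, meta to the azide. On the alkene, drawn cis, C2 carries the methyl group and C7 carries the aldehyde group. Two bonds form, N3-C2 and N5-C7. In the drawn product a ring of five atoms closes, running N3, N1, N5, C7, C2, with the aryl ring still on N3 and the aldehyde group still on C7. C2-C7 drops to a single bond, and so does N3-N1.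

Now the forecaster's line of thought, from the structures alone. The forecaster reasoned that the nitro group would make the azide electron-poor and that the aldehyde would do the same to the alkene. It expected a mediocre orbital match from that pairing. The forecaster argued that lost rotational and translational freedom would add to a free-energy barrier counted from the complex, a largely mistaken premise, since most of that freedom is already lost when the complex forms. On the lengths, the forecaster reasoned that the aldehyde would draw density away from C7 and that the terminal nitrogen N5 should attack there, mistaking C7 for the electrophilic end of the alkene, which in this enal is the β carbon, C2. On the forecaster's premise, N5-C7 should then be the shorter of the two forming bonds. N3-C2 was expected to stay the longer one, since N3 would be tied up in conjugation with the aryl ring and, on the same mistaken view, C2 would be slightly richer through its methyl group, though C2 is in fact the electron-poorer alkene carbon. The forecaster concluded that both forming bonds would still be long at the transition state and that the transition state would be central.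

On to the calculation. The path has a single stage. At its transition state the reacting atoms form a ring of five atoms, and the arrangement is s-cis: the carbonyl group on C7 has its oxygen on the same side of its bond to C7 as the double bond C2-C7.

How far apart are the reacting atoms at that point? Taking the nitrogen on the aryl ring, the optimised structure has an N3-C2 distance of 2.09 Å at the transition state; the forecast of 2.35 Å for N3-C2 came out 0.26 Å too long. At the other end of the azide, the same structure has an N5-C7 distance of 2.18 Å. The forecast of 2.10 Å for N5-C7 came out 0.08 Å too short, which counts as a hit. N3-C2 at the transition state, 2.09 Å, is shorter than N5-C7, 2.18 Å. The guess that N5-C7 would be the shorter forming bond does not hold. For scale, the path ends with an N3-C2 distance of 1.48 Å at the product end of the path and an N5-C7 distance of 1.48 Å.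

Distances give only part of the picture, so bond orders come in here. The charges are IAO charges and the bond orders are of Wiberg's kind, in the IAO basis, at B3LYP-D3(BJ)/def2-SVP. The bond order of N3-C2 at the transition state, 0.36, and that of N5-C7, 0.34, are about the same. Within the old framework, the saddle point has N3-N1 with a bond order of 1.36 at the transition state, C2-C7 with a bond order of 1.42 and N5-N1 with a bond order of 2.11. How far have the new bonds come? N3-C2 has covered 38% of the way to its product bond order, and N5-C7 has covered 35% of the way to its product bond order. N3-C2 and N5-C7 are about equally far along at the transition state. The two forming bonds have made 36% of their change in bond order on average at the transition state. On the look of the transition state, the blind forecast that the transition state would be central does not hold: the transition state is early.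

What about charge between the partners? Across the gap, partner A has taken up 0.05 e of charge at the transition state, and partner B has given up 0.05 e of charge at the transition state.

Energies last. Energies are given in free energy (low modes after Grimme, 1 M) at ωB97M-V/def2-TZVP//B3LYP-D3(BJ)/def2-SVP in the gas phase and a barrier is counted from the complex of the two partners, unless something else is named. The far end of the profile comes with a reaction energy of -17.2 kcal/mol between the minima at the two ends of the path, in free energy (low modes after Grimme, 1 M) at ωB97M-V/def2-TZVP//B3LYP-D3(BJ)/def2-SVP in the gas phase. What does it cost to get the two molecules into shape? The electronic distortion energy of partner A at B3LYP-D3(BJ)/def2-SVP in the gas phase, 21.2 kcal/mol, is larger than that of partner B, 7.5 kcal/mol. Set against these costs is an electronic interaction energy of -17.9 kcal/mol between the two distorted partners at the transition state at B3LYP-D3(BJ)/def2-SVP in the gas phase. The 21.2 kcal/mol of electronic energy to distort partner A, the 7.5 kcal/mol of electronic energy to distort partner B and the electronic interaction energy of -17.9 kcal/mol between them add up to the barrier of 10.8 kcal/mol in electronic energy above the separated molecules at B3LYP-D3(BJ)/def2-SVP in the gas phase.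

That leaves the climb itself, and the calculation gives a 24.6 kcal/mol barrier above the complex of the two partners, in free energy (low modes after Grimme, 1 M) at ωB97M-V/def2-TZVP//B3LYP-D3(BJ)/def2-SVP in the gas phase. The blind forecast of 24.0 kcal/mol for the barrier in free energy (low modes after Grimme, 1 M) above the complex of the two partners at ωB97M-V/def2-TZVP//B3LYP-D3(BJ)/def2-SVP in the gas phase came out 0.6 kcal/mol too low, which counts as a hit.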